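The bonds to be made and broken in `COC(=O)[C:1]1=[C:4](C(F)F)[CH2:9][C:2](=[O:7])[CH2:3]1>>COC(=O)[C:1]([C:4](C(F)F)=[CH2:9])=[CH2:3].[C-:2]#[O+:7]` are these: C9-C2 and C3-C2 break, and no bond forms between atoms that were apart. The step drawn here, read from left to right, is a cheletropic loss of carbon monoxide from a cyclic ketone to a diene. The reactant is a ring of five carbons. C2 is its ketone carbon, double-bonded to O7 and flanked by two methylene carbons, C9 and C3. The ring's double bond is C1-C4. C1 carries the methyl ester group and is joined to C3, while C4 carries the difluoromethyl group and is joined to C9. In the products, C2 has O7 as its one partner, and C2-O7 rises to a triple bond. C9-C4 rises to a double bond, C1-C3 rises to a double bond, and C4-C1 drops to a single bond. The organic product is an open chain of four carbons, C9, C4, C1 and C3, with a methylene end at C9 and another at C3. The second product is carbon monoxide, drawn with a negative charge on C2 and a positive charge on O7. The structures are the gas-phase ones throughout, and a solvent model is laid on them in single-point calculations; barriers are told in electronic energy, at B3LYP-D3(BJ)/def2-SVP; each barrier stands above the reactant at its lowest located minimum. In the gas phase this step's barrier is 55.3 kcal/mol; in a conductor-like polarizable continuum model of acetonitrile it is 56.7 kcal/mol: a change of +1.4 kcal/mol. Among the steps counted for the class, 453 in all, the median of the shifts is +1.9 kcal/mol, and +1.0 kcal/mol to +2.4 kcal/mol is the span of eight in ten; this step belongs to those counted and lies within that span. Should a further step of the class come up, add 1.9 kcal/mol to the value in the gas phase, and the result estimates that step's barrier in the conductor-like model of acetonitrile; the margin that goes with the estimate is 0.9 kcal/mol, the farthest that the span runs from its median; the margin tells how well the one medium's barrier can stand in for the other's, nothing on the continuum model's accuracy. Worked through for this step, 55.3 kcal/mol plus 1.9 kcal/mol equals 57.2 kcal/mol; the barrier computed in the conductor-like model of acetonitrile is 56.7 kcal/mol, so that 0.5 kcal/mol lies between the two, inside the margin; without the 1.9 kcal/mol of the rule the gap is 1.4 kcal/mol.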